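`N[C:7](N)=[CH:9][NH:2][CH:3]=[O:8]`

The bonds change in a ring of four atoms at the saddle point: C7, C9, C3 and O8. In the starting molecule `N[C:7](N)=[CH:9][NH:2][CH:3]=[O:8]` these atoms lie along an open chain. C7 carries two amino groups and is drawn with a double bond to C9. C9 is joined through N2 to the formyl carbon C3, and C3 is drawn with a double bond to O8.

What has to happen to reach `N[C:7]1(N)[O:8][CH:3]2[CH:9]1[NH:2]2`? C3-C9 forms and C7-O8 forms. C7-C9 drops to a single bond, and C3-O8 drops to a single bond as well. In the product N2, C3 and C9 make up a ring of three atoms, which shares its C3-C9 edge with a ring of four atoms closed by C7 and O8.

Where do the geometries come from? The saddle point and the minima on both sides of it were optimised at B3LYP-D3(BJ)/def2-SVP in the gas phase. Every other level enters as a single point on those geometries. Before any value is named the convention has to be fixed: energies are given in electronic energy at B3LYP-D3(BJ)/def2-SVP in the gas phase, unless something else is named, and a barrier is counted from the minimum at the reactant end of the path.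

How high is the climb at the geometry's own level? The optimisation yields a barrier of 59.2 kcal/mol in electronic energy above the minimum at the reactant end of the path at B3LYP-D3(BJ)/def2-SVP in the gas phase.

What remains of this value when the dispersion term is left out? The single points give a barrier of 59.6 kcal/mol in electronic energy above the minimum at the reactant end of the path at B3LYP/def2-SVP//B3LYP-D3(BJ)/def2-SVP in the gas phase.

What does the next level in the series say of the same saddle point? Here the calculation finds a barrier of 54.1 kcal/mol in electronic energy above the minimum at the reactant end of the path at M06-2X/def2-TZVP//B3LYP-D3(BJ)/def2-SVP in the gas phase.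

And the last level of the series? It returns a barrier of 52.4 kcal/mol in electronic energy above the minimum at the reactant end of the path at ωB97M-V/def2-TZVP//B3LYP-D3(BJ)/def2-SVP in the gas phase.

Where does the product lie against the starting molecule? At the geometry's own level the step has a reaction energy of 55.3 kcal/mol in electronic energy between the minima at the two ends of the path at B3LYP-D3(BJ)/def2-SVP in the gas phase. With the dispersion term removed comes a reaction energy of 55.2 kcal/mol in electronic energy between the minima at the two ends of the path at B3LYP/def2-SVP//B3LYP-D3(BJ)/def2-SVP in the gas phase. The third level gives a reaction energy of 45.1 kcal/mol in electronic energy between the minima at the two ends of the path at M06-2X/def2-TZVP//B3LYP-D3(BJ)/def2-SVP in the gas phase, and the fourth gives a reaction energy of 44.5 kcal/mol in electronic energy between the minima at the two ends of the path at ωB97M-V/def2-TZVP//B3LYP-D3(BJ)/def2-SVP in the gas phase.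

How much does the barrier move from level to level? As for the dispersion term, at B3LYP-D3(BJ)/def2-SVP, in electronic energy, the D3(BJ) dispersion term moves the barrier, counted from the minimum at the reactant end of the path, by 0.4 kcal/mol, which counts as about the same. For the third level, set against B3LYP-D3(BJ)/def2-SVP, M06-2X/def2-TZVP//B3LYP-D3(BJ)/def2-SVP lowers the barrier, counted from the minimum at the reactant end of the path, by 5.2 kcal/mol, both in electronic energy in the gas phase. For the fourth, set against B3LYP-D3(BJ)/def2-SVP, ωB97M-V/def2-TZVP//B3LYP-D3(BJ)/def2-SVP lowers the barrier, counted from the minimum at the reactant end of the path, by 6.8 kcal/mol, both in electronic energy in the gas phase.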